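Which bonds have to be made and broken in `CC(=O)c1ccc([C:6](=[CH2:1])[CH2:8][O:4][C:5](C)=[S:7])cc1>>CC(=O)c1ccc([C:6]([CH2:1][S:7][C:5](C)=[O:4])=[CH2:8])cc1`? S7-C1 has to be made and O4-C8 has to be broken.

As drawn, from left to right, this step is a concerted [3,3] rearrangement of an O-allylic thiono compound to the S-allylic thiolo compound.

What stands at these atoms in the reactant `[CH2:1]=[C:6]([CH2:8][O:4][C:5](C)=[S:7])c1ccc(C(C)=O)cc1`? S7 is a thione sulfur, double-bonded to C5, and C5 also bears a methyl group and O4. O4 is joined to the methylene carbon C8, and C8 is joined to C6. C6 is an alkene carbon: it is double-bonded to the terminal methylene carbon C1, and it bears a benzene ring. That ring carries an acetyl group para to C6. S7 and C1, the two atoms that have to meet, stand at the opposite ends of the open chain S7, C5, O4, C8, C6, C1.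

What is new in the product `[CH2:8]=[C:6]([CH2:1][S:7][C:5](C)=[O:4])c1ccc(C(C)=O)cc1`? S7 is now joined to C1. C5-O4 rises to a double bond and S7-C5 drops to a single bond, and C5 now bears a carbonyl oxygen, its methyl group and S7. C8-C6 rises to a double bond and C6-C1 drops to a single bond. C8 is now the terminal methylene carbon, and C1 is a methylene carbon between C6 and S7.

Geometries from B3LYP-D3(BJ)/def2-SVP; on them electronic energies in the gas phase, barriers from the reactant at its lowest located minimum. This step's numbers are for its chair transition state.

The barrier of this step: 31.4 kcal/mol at B3LYP/def2-SVP; 29.5 kcal/mol at B3LYP-D3(BJ)/def2-SVP; the move, -1.9 kcal/mol. The 201 steps of its class computed alike show -2.2 kcal/mol in the median for that change, eight of ten between -3.5 kcal/mol and -1.0 kcal/mol: this step lies inside that span. For a next step computed alike expect the barrier at B3LYP-D3(BJ)/def2-SVP within 1.3 kcal/mol of its barrier at B3LYP/def2-SVP plus the class's median: in the class itself that held for eight of ten or more of the steps. With nothing added this step's barriers at B3LYP/def2-SVP and at B3LYP-D3(BJ)/def2-SVP lie 1.9 kcal/mol apart; with the median added the sum reads 29.2 kcal/mol and misses by 0.3 kcal/mol: within the allowance. This step is one of the 201 steps counted.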